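Structures first: `C(c1cc(C[C@@H](C(C)(C)O)O)c([c:9]c1)OC[CH:8]=[CH2:2])[C@@]1(OC(C(=C1c1ccc(cc1)O)OC)=O)C(OC)=O>>C1[C@H:8]([CH2:2])[c:9]2c(c(C[C@H](O)C(C)(C)O)cc(C[C@@]3(C(=O)OC)C(c4ccc(O)cc4)=C(OC)C(O3)=O)c2)O1`. In the reactant, C9 is a benzene ring carbon with an open valence. It stands next to the ring carbon that carries the allyl ether oxygen, and the other neighbour of that ring carbon bears the diol chain. C8 is the internal alkene carbon of the allyl group, and C2 is its terminal carbon. C8-C9 forms and C2-C8 drops to a single bond, which leaves C2 as a methylene end in the product.

The step is an attack of an aryl radical on an allyl group that makes a five-membered ring.

The forecaster thought an in-plane electron with strong s character would make the aryl radical highly reactive. It reasoned that gaining a carbon-carbon sigma bond for the price of an alkene pi bond should make the step strongly exothermic. The transition state should then be early, with a long forming bond. The short tether was thought to pull that bond in somewhat, compared with an intermolecular aryl addition. The forecaster also reasoned that closure would freeze soft rotations of the allyl arm, at an entropic cost in free energy. It judged that the reactant might also be poorly prepared for closure.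

The optimised transition state shows C8-C9 of length 2.34 Å in the transition state and a C2-C8 distance of 1.34 Å at the saddle point. The guess of 2.30 Å for C8-C9 turned out 0.04 Å too short. For comparison, the reactant has C2-C8 measuring 1.32 Å at the reactant end of the path. The product has a C2-C8 distance of 1.48 Å at the product end and a C8-C9 distance of 1.52 Å at the product end.

Now the energies. OrbMol v2 (a neural network potential) produced structures and energies. Barriers count from the minimum on the reactant side, as gas-phase free energy (1 atm, 298 K, low modes after Grimme). The closure comes with a barrier that comes to 2.5 kcal/mol. The blind guess of 6.0 kcal/mol for the barrier came out 3.5 kcal/mol too high. The balance of the step is a -34.4 kcal/mol reaction energy between the minima at either end. The path was traced from one initial conformer. The potential was fitted to ωB97M-V with def2-TZVPD.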